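Which bonds have to be made and broken, and between which named atoms, in `[CH3:7][OH:5].COC/[N:1]=[CH:9]/c1ccccc1>>[CH2:7]=[O:5].COC[NH:1][CH2:9]c1ccccc1`?

The step drawn here, read from left to right, is an uncatalysed transfer of two hydrogens from an alcohol to an imine. H7-C9 forms and H5-N1 forms; H7-C7 breaks and O5-H5 breaks. Two bonds form and two break, and all four of them end at a hydrogen. C7-O5 and C9-N1 stay joined throughout the drawn change, each with a change of bond order.

What are the two starting molecules? The alcohol `[CH3:7][OH:5]` is methanol. Its carbon, C7, bears H7 and two further hydrogens, and its oxygen, O5, bears H5. The imine `COC/[N:1]=[CH:9]/c1ccccc1` has a double bond between N1 and C9. N1 bears a methoxymethyl group, attached through that group's methylene carbon, which also carries the ether oxygen and its methyl group. C9 bears a phenyl ring and one hydrogen.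

Which atoms exchange which hydrogen? H7 passes from C7 of the alcohol to C9 of the imine, and H5 passes from O5 of the alcohol to N1 of the imine. The methoxymethyl group and the phenyl ring hold no labelled atom, and their bonds are the same on both sides of the arrow.

What is new in the products? In `[CH2:7]=[O:5]`, which is formaldehyde, C7-O5 rises to a double bond. In `COC[NH:1][CH2:9]c1ccccc1`, a secondary amine, C9-N1 drops to a single bond, N1 bears the former H5, and C9 is now a methylene carbon holding the former H7.

Counted from the separated molecules: electronic energies, gas phase, geometries from B3LYP-D3(BJ)/def2-SVP throughout. 31.3 kcal/mol at M06-2X/def2-TZVP, 30.7 kcal/mol at ωB97M-V/def2-TZVP: this step's barrier moves by -0.6 kcal/mol between the two. For that change the class's median is -0.2 kcal/mol over 76 steps computed alike; eight of ten lie between -0.6 kcal/mol and +0.1 kcal/mol; this step lies at the lower edge of that span. Between M06-2X/def2-TZVP and ωB97M-V/def2-TZVP the class's median move is small, -0.2 kcal/mol: on a next step of this class computed alike it is the allowance that counts: 0.4 kcal/mol around the barrier at M06-2X/def2-TZVP with the median added, as in eight of ten or more of these steps. On this step itself 31.3 kcal/mol with the median added gives 31.1 kcal/mol, 0.4 kcal/mol from the 30.7 kcal/mol at ωB97M-V/def2-TZVP: within that allowance; with nothing added the two barriers lie 0.6 kcal/mol apart; this step is one of the 76 steps counted.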